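`C[C@:5]12C[C@@H](CC#N)[C@H:1]([N:8]=[N:9]1)[N:6]=[N:4]2>>C[C:5]1=[N:9][N:8]=[CH:1][C@H](CC#N)C1.[N:6]#[N:4]`

`C[C@@:5]12CC[C@@H:1]([N:8]=[N:9]1)[N:6]=[N:4]2>>C[C:5]1=[N:9][N:8]=[CH:1]CC1.[N:6]#[N:4]`

The pair shown is made of two reactions of a single class: each time, from left to right as drawn, a retro-Diels-Alder loss of dinitrogen from the bridged adduct of an azine and an alkene or allene.

A single change separates the two reactions: the cyanomethyl member bears a cyanomethyl group on a carbon of the two-carbon bridge, where the hydrogen member bears a hydrogen atom. The left-hand side of each reaction holds one bicyclic molecule with bridgeheads C1 and C5, joined by three bridges: N8-N9 and N4-N6, each a nitrogen-nitrogen double bond, and the two-carbon bridge. The right-hand side holds two molecules: dinitrogen, from N4 and N6, and a monocyclic molecule whose ring contains C1, C5, N8 and N9. That ring has six members. C5-N4 and N6-C1 break. C5-N9 rises to a double bond, as does C1-N8; N8-N9 drops to a single bond, and N4-N6 rises to a triple bond. The changed group stands on the carbon bonded to C1, next to an atom whose bonds change, and the other bridge carbon lies between that carbon and C5. On the right-hand side it holds the same place, now next to the C1-N8 double bond.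

The four numbers rest on the structures optimised in the gas phase; for both members the reaction energy is taken between the separate, relaxed molecules of the two sides, right-hand side less left-hand side; the level B3LYP-D3(BJ)/def2-SVP and electronic energy are common to the four reaction energies; a difference of 1.0 kcal/mol or less is too close to call; above that, the lower reaction energy is the more negative or less positive one.

The reaction energies in the gas phase are -33.4 kcal/mol (the cyanomethyl member) and -32.3 kcal/mol (the hydrogen member); the difference comes to 1.1 kcal/mol, and the lower value belongs to the cyanomethyl member.

In a conductor-like polarizable continuum model of acetonitrile, -33.4 kcal/mol is computed as the reaction energy of the cyanomethyl member, -32.8 kcal/mol as that of the hydrogen member, 0.6 kcal/mol from each other: no lower member is named.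

The difference, the hydrogen member's reaction energy less the cyanomethyl member's, is what a formal exchange would cost or give: the hydrogen member's reaction forwards together with the cyanomethyl member's backwards.

The cyanomethyl member's reaction energy shifts by 0.0 kcal/mol between the gas phase and the conductor-like model of acetonitrile; the hydrogen member's shifts by -0.5 kcal/mol: the difference goes from +1.1 kcal/mol to +0.6 kcal/mol, a change of 0.5 kcal/mol.

Within the class (416 counted pairs from 385 reactions), a pair's difference changes by a median of 0.3 kcal/mol, against 2.4 kcal/mol for a reaction energy alone, both as sizes; in eight pairs out of ten the change is 0.7 kcal/mol or less; for the 191 pairs that can be ranked in the gas phase, the ranking in the conductor-like model of acetonitrile is the same in 157, reversed in none and too close to call in 34; the pairs counted for the class include this pair.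

For one more pair from the class, no correction is applied: the difference in the gas phase is taken over in the conductor-like model of acetonitrile, and eight times out of ten that misses by 0.7 kcal/mol or less; the lower member stays the lower in 157 of 191 pairs that can be ranked; single reaction energies are shifted at least twice as much, 2.4 kcal/mol against 0.3 kcal/mol in the median; the counts compare one setting with the other and give no verdict on the continuum model.

The rule, applied to this pair, misses by 0.5 kcal/mol, within the 0.7 kcal/mol allowed; in the gas phase the lower reaction energy belongs to the cyanomethyl member; in the conductor-like model of acetonitrile the call is too close.

How often such an estimate holds was counted on some computed cases of the class; for further cases it may hold less often.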